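In `COC(OC)[C@@H:3]([O:6][CH:9]=[CH2:7])[CH:1]=[CH2:8]` the carbon C3 carries three groups: the dimethyl acetal carbon, the vinyl group C1 to C8, and the oxygen O6. O6 in turn holds a second vinyl group, C9 to C7. Two terminal methylene carbons, C7 and C8, thus stand at the ends of a chain of six atoms that runs through C9, O6, C3 and C1.

What has to happen to reach `COC(OC)/[CH:3]=[CH:1]\[CH2:8][CH2:7][CH:9]=[O:6]`? C7-C8 forms and O6-C3 breaks. C9-O6 rises to a double bond, which gives the aldehyde, and C3-C1 rises to a double bond next to the acetal carbon. C7-C9 drops to a single bond, and C1-C8 drops to a single bond. At the transition state the reacting atoms form a ring of six, and its shape is a boat.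

How high is this saddle point, and does the answer depend on the kind of energy and on the place from which the climb is counted? A convention is needed at this point: what follows is electronic energy at ωB97M-V/def2-TZVP on geometries from B3LYP-D3(BJ)/def2-SVP in the gas phase wherever nothing else is named, with each barrier counted from the reactant at its lowest located minimum.

For the bare electronic energy the calculation finds a barrier of 37.8 kcal/mol in electronic energy above the reactant at its lowest located minimum at ωB97M-V/def2-TZVP//B3LYP-D3(BJ)/def2-SVP in the gas phase.

What does the vibrational ground state change? Here going from electronic energy to electronic energy with zero-point energy at B3LYP-D3(BJ)/def2-SVP in the gas phase lowers the barrier, counted from the reactant at its lowest located minimum, by 1.4 kcal/mol. With that term included, the saddle point stands at a barrier of 36.4 kcal/mol in electronic energy with zero-point energy above the reactant at its lowest located minimum at ωB97M-V/def2-TZVP//B3LYP-D3(BJ)/def2-SVP in the gas phase.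

Next comes the thermal part. In this respect going from electronic energy to enthalpy at B3LYP-D3(BJ)/def2-SVP in the gas phase lowers the barrier, counted from the reactant at its lowest located minimum, by 1.7 kcal/mol, and the computed result is a barrier of 36.1 kcal/mol in enthalpy above the reactant at its lowest located minimum at ωB97M-V/def2-TZVP//B3LYP-D3(BJ)/def2-SVP in the gas phase.

What does the free energy say? The harmonic treatment yields a barrier of 36.9 kcal/mol in free energy (harmonic, 1 atm) above the reactant at its lowest located minimum at ωB97M-V/def2-TZVP//B3LYP-D3(BJ)/def2-SVP in the gas phase.

Soft vibrations are a weak point of the harmonic entropy. In the treatment after Grimme, the entropy of each vibration is placed between that of a harmonic oscillator and that of a free rotor, closer to the rotor the softer the vibration, while zero-point energy and enthalpy remain harmonic. Handled this way, the step has a barrier of 36.8 kcal/mol in free energy (low modes after Grimme, 1 atm) above the reactant at its lowest located minimum at ωB97M-V/def2-TZVP//B3LYP-D3(BJ)/def2-SVP in the gas phase.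

From where is the climb counted? The convention above names one starting point; the minimum in which the path from the saddle point ends on the reactant side is another. From that second point the step shows a barrier of 34.0 kcal/mol in electronic energy above the minimum at the reactant end of the path at ωB97M-V/def2-TZVP//B3LYP-D3(BJ)/def2-SVP in the gas phase.

And the standard state? For it the result is a barrier of 36.8 kcal/mol in free energy (low modes after Grimme, 1 M) above the reactant at its lowest located minimum at ωB97M-V/def2-TZVP//B3LYP-D3(BJ)/def2-SVP in the gas phase.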